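Which bonds have to break and which have to change in `COC(=O)[C:10]1=[C:6](C(C)C)[O:7][C:8](=[O:1])[C:3]1=[O:2]>>COC(=O)[C:10]([C:6](C(C)C)=[O:7])=[C:3]=[O:2].[C-:8]#[O+:1]`, and how high is the barrier for it?

The step drawn here, read from left to right, is a loss of carbon monoxide from a furan-2,3-dione to an alpha-oxoketene.

Two bonds break, O7-C8 and C8-C3, and no bond forms between atoms that were apart. Look at where those two bonds sit. The reactant has a ring of five atoms, running C3, C8, O7, C6, C10 and closed by the bond from C10 back to C3. O7 is the one ring oxygen. C8 is a carbonyl carbon in the ring, double-bonded to O1 and flanked by O7 on one side and C3 on the other. C3 is a second carbonyl carbon and bears O2, so the ring holds two adjacent carbonyl groups. C6 and C10 are joined by the ring's carbon-carbon double bond. C6 bears an isopropyl group and is bonded to O7. C10 bears a methyl ester group, attached through its carbonyl carbon, and is bonded to C3. Both of these groups keep all their bonds.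

The two bonds that break both end at C8, so C8 leaves the ring with O1 and nothing else. C8-O1 rises to a triple bond, and this pair stands apart as carbon monoxide, drawn with a formal minus charge on C8 and a formal plus charge on O1. In the other product the ring is open. C10-C6 drops to a single bond, O7-C6 rises to a double bond, and C3-C10 rises to a double bond. C6 is now a ketone carbon, and C10, C3 and O2 make up the ketene unit, with the ester group still on C10.

Gas phase, electronic energies, barriers from the reactant at its lowest located minimum; the geometries come from B3LYP-D3(BJ)/def2-SVP.

At M06-2X/def2-TZVP this step's barrier is 28.7 kcal/mol, at ωB97M-V/def2-TZVP 28.2 kcal/mol: a move by -0.5 kcal/mol.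

The class's own record, 219 steps computed alike: a median move of -1.0 kcal/mol, eight of ten from -1.5 kcal/mol to -0.4 kcal/mol: this step lies inside that span.

For a next step of this class computed alike: add the class's median to the barrier at M06-2X/def2-TZVP and allow for 0.6 kcal/mol: so near the sum came to the barrier at ωB97M-V/def2-TZVP in eight of ten or more of these steps.

For this step too the sum came within the allowance: 27.7 kcal/mol, 0.5 kcal/mol from its barrier at ωB97M-V/def2-TZVP.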